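`O=c1o[c:7](C(F)(F)F)[cH:4][cH:5][cH:3]1.FC(F)(F)[C:2]#[CH:8]`

If the trifluoromethyl group on C7 of the ring gives way to a methoxy group, what happens to the addition of the alkyne across that ring?

Let us start with the one thing that differs. The ring partner is `O=c1[cH:3][cH:5][cH:4][c:7](C(F)(F)F)o1` in the trifluoromethyl member and `CO[c:7]1[cH:4][cH:5][cH:3]c(=O)o1` in the methoxy member, and the other partner in both is `C#CC(F)(F)F`. Everything apart from the group on C7 stays the same. Here is the methoxy reaction with its reacting atoms labelled: `CO[c:7]1oc(=O)[cH:3][cH:5][cH:4]1.FC(F)(F)[C:2]#[CH:8]>>CO[C@:7]12OC(=O)[C@H:3]([CH:5]=[CH:4]1)[CH:8]=[C:2]2C(F)(F)F`. Read the drawing from left to right. Two bonds form, C3-C8 and C7-C2. C7 gains one of these bonds, and the changed group sits directly on C7. C3, the atom that gains the other bond, is joined to C7 through C5 and C4.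

That leaves some questions open. How high is the barrier in each member? Which new bond feels the change of group, the one at C7 or the one at C3? How evenly do the two bonds form, and where does the step end?

Take the barrier to begin with. The level is ωB97M-V/def2-TZVP//B3LYP-D3(BJ)/def2-SVP in the gas phase and the energies are given in electronic energy, unless something else is named; a barrier is counted from the separated molecules. Across the pair, from the trifluoromethyl member to the methoxy member the barrier in electronic energy above the separated molecules at ωB97M-V/def2-TZVP//B3LYP-D3(BJ)/def2-SVP in the gas phase goes down by 3.7 kcal/mol, from 23.0 kcal/mol to 19.3 kcal/mol.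

Now look at each transition state. The bond orders are of Wiberg's kind, in the IAO basis, at B3LYP-D3(BJ)/def2-SVP. The group stands on C7. The bond to ask about next is C7-C2, the one that closes at that very atom. Here the two members are about the same in the C7-C2 distance and the mean share of their change in bond order that the two forming bonds have made, all at the transition state. Within each structure, C3-C8 at the transition state of the trifluoromethyl member, 2.17 Å, is shorter than C7-C2, 2.35 Å, and C3-C8 at the transition state of the methoxy member, 2.10 Å, is shorter than C7-C2, 2.35 Å. Then comes C3-C8, at the other end of the reacting stretch of the ring. Side by side, C3-C8 at the transition state of the trifluoromethyl member, 2.17 Å, is longer than that bond at the transition state of the methoxy member, 2.10 Å.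

How evenly do the two bonds form in each member? The synchronicity at the transition state of the methoxy member, 0.78, is smaller than that at the transition state of the trifluoromethyl member, 0.90. As for the place of the saddle point on the path, the transition state is early in both members.

Where does the step end? The alkyne carbons now bridge C3 and C7, and the reaction energy in electronic energy between the separate, relaxed molecules of the two sides at ωB97M-V/def2-TZVP//B3LYP-D3(BJ)/def2-SVP in the gas phase for the methoxy member, -40.0 kcal/mol, is higher than that for the trifluoromethyl member, -43.3 kcal/mol. The geometry's own level gives a second view of the two barriers, and there the barrier in electronic energy above the separated molecules at B3LYP-D3(BJ)/def2-SVP in the gas phase for the trifluoromethyl member, 18.0 kcal/mol, is higher than that for the methoxy member, 14.8 kcal/mol.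

And the C3-C8 distance at the transition state beside the barrier?

In this pair the lower barrier in electronic energy above the separated molecules at ωB97M-V/def2-TZVP//B3LYP-D3(BJ)/def2-SVP in the gas phase goes with the shorter C3-C8 distance at the transition state.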